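`[BH3-:3][NH3+:8].FC(F)(F)[C:1](C1OCCO1)=[O:2]>>[BH2:3][NH2:8].FC(F)(F)[C@@H:1](C1OCCO1)[OH:2]`

`[BH3-:3][NH3+:8].COc1cccc([C:1](C(F)(F)F)=[O:2])c1>>[BH2:3][NH2:8].COc1cccc([C@@H:1](C(F)(F)F)[OH:2])c1`

The pair shown is made of two reactions of a single class: from left to right as drawn, a transfer of two hydrogens from an amine borane to a carbonyl group each time.

Same in the 1,3-dioxolan-2-yl member and the 3-methoxyphenyl member: the left-hand side pairs the amine borane `[BH3-:3][NH3+:8]`, with H8 on N8 and H3 on B3, with a carbonyl compound whose carbon C1 is double-bonded to O2 and carries a trifluoromethyl group. The right-hand side of each member holds `[BH2:3][NH2:8]`, with two hydrogens on B3 and two on N8 and the formal charges of the left-hand side gone. Beside it stands an alcohol: `O[C@H](C1OCCO1)C(F)(F)F` in the 1,3-dioxolan-2-yl member, `COc1cccc([C@H](O)C(F)(F)F)c1` in the 3-methoxyphenyl member.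

Bonds, the same for both members: H8-O2 and H3-C1 are new on the right-hand side, and H8-N8 and B3-H3 are gone. C1-O2 drops to a single bond.

The one changed group is the third substituent on C1. In the 1,3-dioxolan-2-yl member it is a ring of five atoms, two oxygens and three carbons, joined to C1 through the carbon between the two oxygens. In the 3-methoxyphenyl member it is a benzene ring joined to C1 through one ring carbon, with a methoxy group meta to that carbon. On each side of each reaction the group sits directly on C1, an atom whose bonds change, and none of the changing bonds lies inside it.

The level B3LYP-D3(BJ)/def2-SVP and electronic energy are common to the four reaction energies; both reaction energies are defined alike: the difference between the separate, relaxed molecules of the two sides, with the left-hand side subtracted; lower means further towards the negative; at 1.0 kcal/mol or less apart, two reaction energies are too close to call; the four numbers rest on the structures optimised in the gas phase.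

In the gas phase, -33.9 kcal/mol is computed as the reaction energy of the 1,3-dioxolan-2-yl member, -23.2 kcal/mol as that of the 3-methoxyphenyl member, so that the 1,3-dioxolan-2-yl member lies 10.7 kcal/mol lower.

The reaction energies in a conductor-like polarizable continuum model of acetonitrile are -23.6 kcal/mol (the 1,3-dioxolan-2-yl member) and -14.1 kcal/mol (the 3-methoxyphenyl member); the two differ by 9.5 kcal/mol, with the 1,3-dioxolan-2-yl member the lower.

On paper, the 3-methoxyphenyl member's reaction forwards and the 1,3-dioxolan-2-yl member's backwards add up to an exchange, whose energy is the 3-methoxyphenyl member's reaction energy less the 1,3-dioxolan-2-yl member's.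

Between the gas phase and the conductor-like model of acetonitrile the shifts in reaction energy are +10.3 kcal/mol for the 1,3-dioxolan-2-yl member, +9.1 kcal/mol for the 3-methoxyphenyl member; the difference reads +10.7 kcal/mol in the gas phase and +9.5 kcal/mol in the conductor-like model of acetonitrile and so changes by 1.2 kcal/mol.

For 271 pairs from 249 reactions of the class, 0.6 kcal/mol is the median size of a difference's change, 10.4 kcal/mol that of a reaction energy's shift; in eight pairs out of ten the change is 1.3 kcal/mol or less; a lower member can be named in the gas phase in 198 pairs: in the conductor-like model of acetonitrile the same member is lower in 183, the other in 1, and the call is too close in 14; this pair is part of that count.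

For one more pair from the class, take the difference in the conductor-like model of acetonitrile to be its value in the gas phase: within 1.3 kcal/mol of that value eight times out of ten; the lower member stays the lower in 183 of 198 pairs that can be ranked; for a single reaction energy the median shift is 10.4 kcal/mol, two times the difference's 0.6 kcal/mol or more; the accuracy of the continuum model is not what these counts test.

For this pair the rule is off by 1.2 kcal/mol, a miss within the 1.3 kcal/mol that covers eight pairs in ten; in the gas phase as in the conductor-like model of acetonitrile, the lower reaction energy belongs to the 1,3-dioxolan-2-yl member.

How often such an estimate holds was counted on some computed cases of the class; for further cases it may hold less often.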